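Which number is "the barrier" of this step, when I keep seeing several?

Let us read the drawing, and the answer will come in order: `c1coc([C:8]2=[CH:6][CH:3]=[CH:7][C@H:1]2[SiH3:4])n1>>c1coc([C:8]2=[CH:1][C@H:7]([SiH3:4])[CH:3]=[CH:6]2)n1`. On the left, C1 carries the silyl group through Si4, along with one hydrogen. Its two ring neighbours are C8, which bears the oxazole ring, and C7, which bears a hydrogen. On the right, Si4 stands on C7, and the oxazole ring is still on C8. Si4-C1 breaks and Si4-C7 forms. C1-C8 rises to a double bond, and so does C3-C6. C7-C3 drops to a single bond, and so does C6-C8.

As drawn, from left to right, this step is a [1,5]-sigmatropic shift of a silyl group around a cyclopentadiene ring.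

That leaves several open questions. How high is the saddle point between these structures? What happens to the number when the kind of energy changes? From which minimum does the count begin? Where does the step lead?

We need one convention for the numbers: unless the sentence names something else, read every energy as electronic energy at ωB97M-V/def2-TZVP on geometries from B3LYP-D3(BJ)/def2-SVP in the gas phase and every barrier as measured from the reactant at its lowest located minimum. On that footing, the calculation finds a barrier of 13.1 kcal/mol at ωB97M-V/def2-TZVP//B3LYP-D3(BJ)/def2-SVP in the gas phase, in electronic energy, above the reactant at its lowest located minimum.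

Now go through the kinds of energy one at a time. With zero-point energy in the count, the saddle point shows a barrier of 12.8 kcal/mol at ωB97M-V/def2-TZVP//B3LYP-D3(BJ)/def2-SVP in the gas phase, in electronic energy with zero-point energy, above the reactant at its lowest located minimum. Enthalpy comes next, with a barrier of 12.4 kcal/mol at ωB97M-V/def2-TZVP//B3LYP-D3(BJ)/def2-SVP in the gas phase, in enthalpy, above the reactant at its lowest located minimum. Free energy brings a barrier of 13.3 kcal/mol at ωB97M-V/def2-TZVP//B3LYP-D3(BJ)/def2-SVP in the gas phase, in free energy (harmonic, 1 atm), above the reactant at its lowest located minimum. The treatment of the low modes gives a barrier of 13.3 kcal/mol at ωB97M-V/def2-TZVP//B3LYP-D3(BJ)/def2-SVP in the gas phase, in free energy (low modes after Grimme, 1 atm), above the reactant at its lowest located minimum.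

A standard state is the fixed reference pressure, or the fixed reference concentration of a dissolved substance, to which a free energy is referred. Changing that reference, the harmonic treatment yields a barrier of 13.3 kcal/mol at ωB97M-V/def2-TZVP//B3LYP-D3(BJ)/def2-SVP in the gas phase, in free energy (harmonic, 1 M), above the reactant at its lowest located minimum. The low-mode treatment on the same reference yields a barrier of 13.3 kcal/mol at ωB97M-V/def2-TZVP//B3LYP-D3(BJ)/def2-SVP in the gas phase, in free energy (low modes after Grimme, 1 M), above the reactant at its lowest located minimum. The barrier, counted from the reactant at its lowest located minimum, moves by 0.2 kcal/mol when free energy (low modes after Grimme, 1 M) takes the place of electronic energy at B3LYP-D3(BJ)/def2-SVP in the gas phase: the two values count as about the same.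

Where does the count start? One molecule rearranges here, so there are no two partners to separate. The reactant end of the path is a starting point of its own, and from that minimum the climb is a barrier of 13.1 kcal/mol at ωB97M-V/def2-TZVP//B3LYP-D3(BJ)/def2-SVP in the gas phase, in electronic energy, above the minimum at the reactant end of the path.

Last comes where the step leads. The step carries a 2.7 kcal/mol reaction energy at B3LYP-D3(BJ)/def2-SVP in the gas phase, in electronic energy, between the minima at the two ends of the path. The step also carries a 1.7 kcal/mol reaction energy at ωB97M-V/def2-TZVP//B3LYP-D3(BJ)/def2-SVP in the gas phase, in electronic energy, between the minima at the two ends of the path.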